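Take the structures as drawn and look at what sits on the reacting atoms. In `C=C[C:8]#[N+:9][O-:5]` you find C8 with a vinyl group beside it and a triple bond to N9, while O5 stands at the other end, bonded to N9 alone. In `COC(=O)[C:2](SC)=[CH2:4]`, C2 carries an ester group and a methylthio group, and C4 is a plain methylene end, joined to C2 by the double bond.

What can these two molecules do? Each offers two ends, and that allows two pairings. Both pairings close a ring of five atoms. In `C=C[C:8]#[N+:9][O-:5].COC(=O)[C:2](SC)=[CH2:4]>>C=C[C:8]1=[N:9][O:5][C@@:2](SC)(C(=O)OC)[CH2:4]1`, C8-C4 forms and O5-C2 forms; this is the substituted carbon at oxygen path. In `C=C[C:8]#[N+:9][O-:5].COC(=O)[C:2](SC)=[CH2:4]>>C=C[C:8]1=[N:9][O:5][CH2:4][C@@:2]1(SC)C(=O)OC`, C8-C2 forms and O5-C4 forms; this is the substituted carbon at carbon path. You have the same atoms on both sides of the fork, and only the pairing differs.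

What would you expect from the structures alone? The forecaster reasoned that C8 and its vinyl group would press against both groups on C2. The forecaster expected that O5 on C2 would keep those groups apart and would put C8 onto the open end C4. It thought that the ester group would draw electron density away from C2 and that the methylthio group would steer O5 onto C2. The forecaster expected that the substituted carbon at oxygen path would have the lower barrier. It reasoned that the two influences would add and that the gap between the barriers would show both.

What follows is electronic energy at ωB97M-V/def2-TZVP on geometries from B3LYP-D3(BJ)/def2-SVP in the gas phase wherever nothing else is named, with each barrier counted from the separated molecules. The blind forecast that the substituted carbon at oxygen path would have the lower barrier holds: the barrier in electronic energy above the separated molecules at ωB97M-V/def2-TZVP//B3LYP-D3(BJ)/def2-SVP in the gas phase on the substituted carbon at carbon path, 10.4 kcal/mol, is higher than that on the substituted carbon at oxygen path, 8.1 kcal/mol. On the size of the separation, the blind forecast of 4.0 kcal/mol for the gap by which the substituted carbon at oxygen path would lie below the other, both barriers taken in electronic energy above the separated molecules at ωB97M-V/def2-TZVP//B3LYP-D3(BJ)/def2-SVP in the gas phase, came out 1.7 kcal/mol too large, which counts as a hit.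

Now follow each path to its transition state. Charges are IAO charges and bond orders are Wiberg bond orders in the IAO basis, at B3LYP-D3(BJ)/def2-SVP. Take the pairing of C8 with C4 and O5 with C2: C8-C4 has made 30% of its change in bond order at the transition state of the substituted carbon at oxygen path, and O5-C2 has made 13% of its change in bond order. At the transition state of the substituted carbon at oxygen path, O5-C2 is less advanced than C8-C4. And the rival pairing, C8 with C2 and O5 with C4? C8-C2 has made 29% of its change in bond order at the transition state of the substituted carbon at carbon path, and O5-C4 has made 33% of its change in bond order. O5-C4 and C8-C2 are about equally far along at the transition state of the substituted carbon at carbon path.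

Where does that leave the fork? The barrier in electronic energy above the separated molecules at ωB97M-V/def2-TZVP//B3LYP-D3(BJ)/def2-SVP in the gas phase of the substituted carbon at oxygen path lies 2.3 kcal/mol below that of the substituted carbon at carbon path. Of the two routes you have followed, the substituted carbon at oxygen path is favoured over the substituted carbon at carbon path, of the paths computed.

How far along the way do the two saddle points sit? The transition state is early in both paths.

Do the charges tell the two transition states apart? Begin with the carbon that carries the vinyl group: the charge on C8 at the transition state of the substituted carbon at oxygen path, 0.04 e, is more negative than that at the transition state of the substituted carbon at carbon path, 0.07 e. The oxygen comes next: the charge on O5 at the transition state of the substituted carbon at carbon path, -0.28 e, is more positive than that at the transition state of the substituted carbon at oxygen path, -0.32 e. On the side of the alkene, the calculation shows C4 with a charge of -0.28 e at the transition state of the substituted carbon at oxygen path and C2 with a charge of -0.14 e. The rival transition state has C2 with a charge of -0.19 e at the transition state of the substituted carbon at carbon path and C4 with a charge of -0.20 e.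

What about the two products? The reaction energy in electronic energy between the separate, relaxed molecules of the two sides at ωB97M-V/def2-TZVP//B3LYP-D3(BJ)/def2-SVP in the gas phase on the substituted carbon at oxygen path, -50.8 kcal/mol, is lower than that on the substituted carbon at carbon path, -46.3 kcal/mol.

Finally, the barrier in electronic energy above the separated molecules at B3LYP-D3(BJ)/def2-SVP in the gas phase on the substituted carbon at oxygen path, 1.5 kcal/mol, is lower than that on the substituted carbon at carbon path, 6.2 kcal/mol.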